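`COC(OC)[C:4](=[O:2])[C:3](C)=[C:8](C)[CH3:5]`

The carbonyl carbon C4 bears the oxygen O2 and a carbon with two methoxy groups and one hydrogen. Next to C4 stands C3, which carries a methyl group and is double-bonded to C8. C8 carries two methyl groups, and one of them is C5, the carbon that holds H5. The step as drawn is `COC(OC)[C:4](=[O:2])[C:3](C)=[C:8](C)[CH3:5]>>COC(OC)/[C:4]([OH:2])=[C:3](\C)[C:8](C)=[CH2:5]`.

Which bonds must change? H5 moves from C5 to O2: H5-C5 breaks and H5-O2 forms. Along the chain between these two atoms, C5-C8 rises to a double bond and C3-C4 rises to a double bond, while C8-C3 drops to a single bond and C4-O2 drops to a single bond. As drawn, from left to right, this step is a [1,5] sigmatropic shift of hydrogen from a methyl group, cis to the carbonyl group, to the oxygen of an enone or enal, giving a dienol.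

Where do the energies of this step come from? The saddle point and the minima on both sides were optimised at B3LYP-D3(BJ)/def2-SVP, and each of the other levels is a single point on those geometries. The level is B3LYP-D3(BJ)/def2-SVP in the gas phase, the energies are given in electronic energy and a barrier is counted from the reactant at its lowest located minimum, unless something else is named. Two questions are open: how high is the barrier to moving H5 across to O2, and how far does that number differ from one level to the next?

Take the differences in turn, beginning with the level that keeps the basis set. What does going to B3LYP/def2-SVP do to the barrier? With B3LYP-D3(BJ)/def2-SVP as the reference, B3LYP/def2-SVP//B3LYP-D3(BJ)/def2-SVP moves the barrier, counted from the reactant at its lowest located minimum, by no more than 0.3 kcal/mol, in electronic energy in the gas phase: the two values count as about the same.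

What about B3LYP-D3(BJ)/6-31G(d), where the basis set is the part of the name that changes? With B3LYP-D3(BJ)/def2-SVP as the reference, B3LYP-D3(BJ)/6-31G(d)//B3LYP-D3(BJ)/def2-SVP gives a barrier, counted from the reactant at its lowest located minimum, that is 3.8 kcal/mol higher, in electronic energy in the gas phase.

And B3LYP/6-31G(d), where both parts of the name change? With B3LYP-D3(BJ)/def2-SVP as the reference, B3LYP/6-31G(d)//B3LYP-D3(BJ)/def2-SVP gives a barrier, counted from the reactant at its lowest located minimum, that is 4.2 kcal/mol higher, in electronic energy in the gas phase.

How high, then, is the barrier itself? The climb from the reactant to the saddle point comes out as a barrier of 26.5 kcal/mol at B3LYP-D3(BJ)/def2-SVP in the gas phase, in electronic energy, above the reactant at its lowest located minimum. The first of the single points gives a barrier of 26.8 kcal/mol at B3LYP/def2-SVP//B3LYP-D3(BJ)/def2-SVP in the gas phase, in electronic energy, above the reactant at its lowest located minimum. Next comes a barrier of 30.3 kcal/mol at B3LYP-D3(BJ)/6-31G(d)//B3LYP-D3(BJ)/def2-SVP in the gas phase, in electronic energy, above the reactant at its lowest located minimum. The last of the three gives a barrier of 30.7 kcal/mol at B3LYP/6-31G(d)//B3LYP-D3(BJ)/def2-SVP in the gas phase, in electronic energy, above the reactant at its lowest located minimum.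

One question remains: what separates the dienol from the reactant it came from, level by level? On the optimised minima, the calculation finds a reaction energy of 9.9 kcal/mol at B3LYP-D3(BJ)/def2-SVP in the gas phase, in electronic energy, between the reactant and the product, each at its lowest located minimum. The first single point gives a reaction energy of 10.1 kcal/mol at B3LYP/def2-SVP//B3LYP-D3(BJ)/def2-SVP in the gas phase, in electronic energy, between the reactant and the product, each at its lowest located minimum. Next comes a reaction energy of 14.1 kcal/mol at B3LYP-D3(BJ)/6-31G(d)//B3LYP-D3(BJ)/def2-SVP in the gas phase, in electronic energy, between the reactant and the product, each at its lowest located minimum. The last of the three gives a reaction energy of 14.3 kcal/mol at B3LYP/6-31G(d)//B3LYP-D3(BJ)/def2-SVP in the gas phase, in electronic energy, between the reactant and the product, each at its lowest located minimum.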